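The forecaster could see the drawn structures, the level, the medium and the list of bonds that change. No computed energy, length or bond order was in its view. The step as drawn is `C[CH:5](C)[NH:2][C:3](=O)[N:1](N)N>>C[CH:5](C)[N:1](N)N.O=[C:3]=[NH:2]`. The reactant `C[CH:5](C)[NH:2][C:3](=O)[N:1](N)N` carries an isopropyl group on N2 through its carbon C5, and N2 is joined to the carbonyl carbon C3. C3 is also joined to N1, which bears two amino groups. On the product side C5 is bonded to N1 in `C[CH:5](C)[N:1](N)N`, and C3 has left with N2 and the oxygen in `O=[C:3]=[NH:2]`. C5-N1 forms, while C5-N2 and N1-C3 break, and N2-C3 rises to a double bond. The four atoms C5, N2, C3 and N1 make up the ring of the transition state.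

The forecaster reasoned that a four-center alkyl shift between two nitrogens would be costly because a saturated carbon would have to be shared through a poorly overlapping array. It judged that the lone pair on N1 would be a poor attacker, since that pair would lean toward the carbonyl and N1 would also carry two amino groups. The cumulated double bonds taking shape in the leaving fragment should offset this only in part. The forecaster concluded that the barrier would stand well above that of a simple nucleophilic substitution. C5 should sit roughly midway between N1 and N2, since the forming and breaking bonds would be of the same type. The forecaster expected C5-N1 to be long at the transition state. It reasoned that N1-C3 would lag slightly behind the carbon transfer because the lone pair on N1 would first have to engage C5. It expected N1-C3 to be clearly stretched and still unbroken. The forecaster pictured a central transition state.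

The height of the climb comes next. Energies are given in electronic energy at ωB97M-V/def2-TZVP//B3LYP-D3(BJ)/def2-SVP in the gas phase, unless something else is named, and a barrier is counted from the minimum at the reactant end of the path. Keeping the structures of the saddle point and of the minima on both sides as B3LYP-D3(BJ)/def2-SVP gave them, the barrier in electronic energy above the minimum at the reactant end of the path in the gas phase is 70.6 kcal/mol at B3LYP-D3(BJ)/def2-SVP, 74.8 kcal/mol at M06-2X/def2-TZVP and 73.1 kcal/mol at ωB97M-V/def2-TZVP. The blind forecast of 52.0 kcal/mol for the barrier in electronic energy above the minimum at the reactant end of the path at ωB97M-V/def2-TZVP//B3LYP-D3(BJ)/def2-SVP in the gas phase was 21.1 kcal/mol too low. The path has a single stage. The energy balance of the step is a reaction energy of 6.6 kcal/mol in electronic energy between the minima at the two ends of the path at ωB97M-V/def2-TZVP//B3LYP-D3(BJ)/def2-SVP in the gas phase.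

The geometry of the saddle point is the next question. The migrating carbon starts from C5-N2 at 1.47 Å at the reactant end of the path, and the path closes with C5-N1 at 1.47 Å at the product end of the path. Between these ends, the saddle point shows C5-N1 at 2.32 Å at the transition state. The forecast of 2.10 Å for C5-N1 was 0.22 Å too short. For the two partners of C5, C5-N1 at the transition state, 2.32 Å, and C5-N2, 2.34 Å, are about the same. The bond between the carbonyl carbon and N1 opens the path with N1-C3 at 1.46 Å at the reactant end of the path and arrives with N1-C3 at 1.52 Å at the transition state. The forecast of 1.80 Å for N1-C3 was 0.28 Å too long.

Electron distribution is the remaining question, and bond orders are Wiberg bond orders in the IAO basis and charges are IAO charges, at B3LYP-D3(BJ)/def2-SVP. The two bonds at C5 carry a C5-N1 bond order of 0.28 at the transition state and a C5-N2 bond order of 0.29. On the carbonyl side stand an N1-C3 bond order of 0.81 and an N2-C3 bond order of 1.53. The departing nitrogen has a charge of -0.32 e on N2 at the reactant end of the path and a charge of -0.58 e on N2 at the transition state. The migrating carbon has a charge of 0.03 e on C5 at the reactant end of the path and a charge of 0.13 e on C5 at the transition state. How far has each bond come? C5-N1 has made 29% of its change in bond order, and C5-N2 has made 70% of its change in bond order. N1-C3 has made 11% of its change in bond order. On average the three forming and breaking bonds stand at 37% of their change in bond order, and the step shows a synchronicity of 0.55 at the transition state. As to the character of the saddle point, the blind forecast that the transition state would be central does not hold: this is an early transition state.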